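Question: how does the carboxyl group of `C=[C:1]([C:7](=O)O)[C:3](=[O:8])O` travel from carbon to oxygen to give `C=C=C(O)OC(=O)O`, where on the path does the transition state lie, and how high is the barrier?

Start from the structures as drawn. C1 is an alkene carbon that carries a terminal methylene group and two carboxyl groups. One carboxyl group is attached through C7. The other is attached through C3, and C3 bears a hydroxyl group and the carbonyl oxygen O8. With labels the step is `C=[C:1]([C:7](=O)O)[C:3](O)=[O:8]>>C=[C:1]=[C:3](O)[O:8][C:7](=O)O`. C7-C1 breaks and C7-O8 forms. C3-O8 drops to a single bond, and C3-C1 rises to a double bond. In the product C1 is therefore the middle carbon of two cumulated double bonds, and C7 sits between three oxygen atoms. The reacting atoms C1, C3, O8 and C7 make a ring of four atoms at the transition state.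

What would one expect from these structures alone? The forecaster reasoned that a migration through a ring of four atoms should be costly, since the two bonds involved could not both be well aligned with the orbitals that accept and release electrons. It pictured the migrating carboxyl group as a fragment that could carry positive character while the rest would spread negative character over C1 and O8. The forecaster inferred that C7-C1 would loosen before C7-O8 closes. The forecaster judged that the product should be less stable than the conjugated diacid, so it expected an uphill step with a late transition state. The forecaster argued that both bond changes are coupled through one ring, so the path should cross a single barrier with no intermediate.

Now follow the path from the reactant end. Two conventions are needed. On energies, the level is B3LYP-D3(BJ)/def2-SVP in the gas phase and the energies are given in electronic energy, unless something else is named; a barrier is counted from the minimum at the reactant end of the path. On the bonds, by bond order is meant the Wiberg bond order in the IAO basis, by charge the IAO charge.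

Look at C7 and its two partners at the start of the stretch: 1% into the stretch of the path in which the bonds change, the electronic energy at B3LYP-D3(BJ)/def2-SVP in the gas phase stands at 30.1 kcal/mol above the minimum at the reactant end of the path; C7-O8 is 2.26 Å long (bond order 0.04), C7-C1 is 1.60 Å long (0.89). The next place to look at the same two distances lies near the middle, where 48% into that stretch the energy stands at 77.1 kcal/mol; C7-O8 is 1.77 Å long (bond order 0.38), C7-C1 is 2.03 Å long (0.51).

How is the change shared between the two bonds? C7-C1 reaches half of its change at 50% of the stretch of the path in which the bonds change, and C7-O8 reaches half of its change at 56% of that stretch. On the sequence, the blind forecast that C7-C1 would change before C7-O8 along the path has the numbers leaning its way: they put C7-C1 ahead, though not by enough on every measure for a firm call. On the number of stages, the forecast that the path would run in one stage holds: along the path the bonds change in one stage.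

Where is the top of the path? The calculation finds that the transition state comes at 60% of the stretch of the path in which the bonds change. On its position, the blind forecast that the transition state would be late holds: judged by how far the bond changes have come, the transition state is late.

How high is it? The calculation gives an 82.0 kcal/mol barrier in electronic energy above the minimum at the reactant end of the path at B3LYP-D3(BJ)/def2-SVP in the gas phase. With the energy taken again on the same geometry, it gives an 82.1 kcal/mol barrier in electronic energy above the minimum at the reactant end of the path at ωB97M-V/def2-TZVP//B3LYP-D3(BJ)/def2-SVP in the gas phase. On the height, the blind forecast of 58.0 kcal/mol for the barrier in electronic energy above the minimum at the reactant end of the path at B3LYP-D3(BJ)/def2-SVP in the gas phase came out 24.0 kcal/mol too low.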